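Bonds to make and break, reading `Clc1cccc([N+:8]([CH-:9][CH:3]=[CH2:5])=[CH2:1])c1>>Clc1cccc([N:8]2[CH:9]=[CH:3][CH2:5][CH2:1]2)c1` from left to right: C1-C5 is the one to make.

The step drawn here, read from left to right, is a 1,5-electrocyclisation of a C-vinyl azomethine ylide.

The drawing has an empty list of bonds broken outright: each pair of atoms bonded on the left is still bonded on the right, and the other changes are changes of bond order. On the left is an open-chain molecule with two formal charges, plus on N8 and minus on C9. N8 has three neighbours: C1, C9 and an aryl ring carrying chlorine meta to the nitrogen. C1 is a methylene end, double-bonded to N8. C9 carries one hydrogen and is joined to C3, which also carries one hydrogen and is double-bonded to C5, the second methylene end. The chain C1, N8, C9, C3, C5 has five atoms, with a methylene carbon at each end. On the right, C1-C5 closes a five-membered ring holding those same five atoms, one nitrogen and four carbons. N8-C1 drops to a single bond, C3-C5 drops to a single bond, and C9-C3 rises to a double bond. The product is neutral at every atom as drawn, with N8 bearing three single bonds. C1 and C5 each carry two hydrogens on the product side.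

One set of geometries, optimised at B3LYP-D3(BJ)/def2-SVP, serves both levels; all energies are electronic energies in the gas phase; by reaction energy is meant the difference between the reactant and the product, each at its lowest located minimum.

At B3LYP-D3(BJ)/def2-SVP this step's reaction energy is -43.9 kcal/mol; at ωB97M-V/def2-TZVP it is -50.1 kcal/mol; that is a shift of -6.2 kcal/mol.

For this class (124 counted steps), the median shift is -6.4 kcal/mol and eight of ten fall between -8.1 kcal/mol and -3.9 kcal/mol; this step, one of those counted, lies inside that span.

For a further step in this class, the reaction energy at ωB97M-V/def2-TZVP is estimated as the one at B3LYP-D3(BJ)/def2-SVP less 6.4 kcal/mol, with a margin of 2.5 kcal/mol (how far the span above reaches from its median); the margin is on the shift between the two levels alone, not on how accurate either level is.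

For this step the rule yields -43.9 kcal/mol less 6.4 kcal/mol, that is -50.3 kcal/mol; the value computed at ωB97M-V/def2-TZVP is -50.1 kcal/mol; 0.2 kcal/mol apart, inside the margin.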